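How far along its path does the saddle point of this step lie, and where does that stand among steps of its kind: `CC[C:6]#[N+:8][N-:7]C.FC(F)(F)[C:4]#[CH:3]>>CC[c:6]1[n:8][n:7](C)[cH:3][c:4]1C(F)(F)F`?

Start with the bonds that have to be made. Two bonds form, C6-C4 and N7-C3, and each joins an atom of one molecule to an atom of the other. No bond breaks as drawn, and no atom leaves. Two further bonds change their character: C6-N8 and C4-C3 are triple bonds on the left of the arrow, and on the right each of them is a bond of the new ring. As drawn, from left to right, this step is a 1,3-dipolar cycloaddition of a nitrile imine to an alkyne.

Now take the molecules one at a time. The nitrile imine is `CC[C:6]#[N+:8][N-:7]C`. Its reacting atoms make a chain of three, C6, N8 and N7, with C6 triple-bonded to N8 and N8 singly bonded to N7. As drawn, N8 carries the formal positive charge and N7 the formal negative charge, while C6 carries none. Each end of the chain bears an alkyl group: an ethyl group sits on C6 and a methyl group on N7. N8, the middle atom, bears no substituent.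

The alkyne is `FC(F)(F)[C:4]#[CH:3]`. Its two reacting carbons are C3 and C4, and they differ in what they bear: C3 is the terminal carbon and carries a hydrogen, whereas C4 carries the trifluoromethyl group. Neither alkyne carbon has a formal charge.

Next, read the pairing off the product, `CC[c:6]1[n:8][n:7](C)[cH:3][c:4]1C(F)(F)F`. The product is a pyrazole, a ring of five atoms with two nitrogens side by side. Walking round the ring from the carbon with the ethyl group gives C6, N8, N7, C3, C4 and back to C6. Three ring atoms come from the nitrile imine, C6, N8 and N7, and two from the alkyne, C3 and C4. The ethyl group on C6 and the trifluoromethyl group on C4 now stand on neighbouring ring atoms, and the methyl group on N7 stands next to the hydrogen on C3. N8 remains bare, a ring nitrogen lying between C6 and N7.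

How far a bond has come means the share that it has made of its change in Wiberg bond order between the path's two ends; energies are electronic, at B3LYP-D3(BJ)/def2-SVP, in the gas phase, counted from the complex of the two partners. This step's barrier is 3.7 kcal/mol and its reaction energy -114.2 kcal/mol. The saddle point in numbers: C6-C4 2.42 Å (bond order 0.18) and N7-C3 2.41 Å (bond order 0.19). 13%: so far, on the mean, the two forming bonds have come at the saddle point; over 149 steps of the class, computed alike, the median is 15%, and the middle eight tenths run from 13% to 17%: this step lies at the lower edge of that span, within a point of its end. Cut in two at their median reaction energy, -107.9 kcal/mol, these steps part so: the more downhill half has its saddle points at a median of 14%, the other half at 16%: 2 points apart, the more downhill half the less far along, but step by step the tie is weak (a correlation of +0.44 between reaction energy and progress; under +0.50): in this class the two halves do not part clearly; this step is of the more downhill half. From class to class: of the 87 classes computed alike, the third whose median reaction energies are the most downhill (-107.9 kcal/mol to -31.5 kcal/mol) has its classes' saddle points at a median of 27%, the middle third 39%, the third at the uphill end (-9.5 kcal/mol to +39.7 kcal/mol) 51%; this step's class, at -107.9 kcal/mol, is of the first third; for related steps textbooks know this direction, the more downhill the earlier the saddle point, as the Hammond postulate. A next step of this step's class has 2 points to allow for around the class's median: eight of ten or more of its steps keep within that.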